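The drawing `CO[C@@H:2]1[C:8](=O)[CH:4]=[C:7]1O[Si](C)(C)C>>CO/[CH:2]=[C:7](/O[Si](C)(C)C)[CH:4]=[C:8]=O` puts a methoxy group and one hydrogen on C2, the ketone carbonyl at C8, one hydrogen on C4 and a trimethylsilyloxy group on C7. The reactant is a four-membered carbon ring with one double bond in it. Going round the ring, C2 is joined to C8 and to C7, and C4 lies between C8 and C7, with C4-C7 drawn as the double bond. C2 is the one saturated ring carbon and the one stereocentre of the reactant.

Now the other side of the arrow. In the product the ring is gone, and an open chain runs from C2 through C7 and C4 to C8. C2 keeps its methoxy group and its hydrogen and is double-bonded to C7, which keeps the trimethylsilyloxy group. C4 keeps its hydrogen and stands in the middle of the chain, and C8 closes the chain as a ketene carbon, double-bonded to C4 and to its oxygen.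

One bond has to break for that: C8-C2, the ring bond between the carbonyl carbon and the carbon with the methoxy group. No bond forms between atoms that were apart in the reactant. The rest is a reshuffling of the double bonds along the same carbons: C7-C2 rises to a double bond, C8-C4 rises to a double bond, and C4-C7 drops to a single bond. No group moves from one carbon to another, and the silicon stays on its oxygen. How high is the barrier to this opening?

Energies are electronic, at B3LYP-D3(BJ)/def2-SVP; the barrier is counted from the minimum at the reactant end of the path; each number in a solvent rests on single points at the gas-phase geometries and is set against the gas phase; 0.5 kcal/mol or less counts as about the same. The calculation finds a barrier of 31.4 kcal/mol in the gas phase for this ring opening. In acetonitrile the conductor-like model raises the barrier by 2.4 kcal/mol and SMD raises it by 2.6 kcal/mol. C2 carries the methoxy group at both ends of the path. In toluene the conductor-like model raises the barrier by 1.3 kcal/mol and SMD raises it by 1.7 kcal/mol. C7 carries the trimethylsilyloxy group at both ends of the path. In the conductor-like model the barrier comes out 1.1 kcal/mol higher in acetonitrile than in toluene. Charges are IAO charges. The labelled atoms are the ring carbons C2, C4, C7 and C8 of the reactant as drawn, and at them C8-C2 breaks, C8-C4 rises to a double bond, C7-C2 rises to a double bond and C4-C7 drops to a single bond. At the transition state the labelled atoms bear about as much charge, signs aside, as at the reactant end of the path. Take 100 steps computed alike whose labelled atoms bear about as much charge, signs aside, at the transition state: acetonitrile in the conductor-like model lowers the barrier in 51 of them, leaves it about the same in 33 and raises it in 16; this step is among the 16 with the higher barrier; in SMD acetonitrile raises this step's barrier.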